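When the azide group crosses to the far end of the allyl chain, does the old carbon-nitrogen bond give way before the new one has formed?

The step as drawn is `Cc1ccc(/[CH:2]=[CH:4]/[CH2:8][N:3]=[N+:5]=[N-:6])cc1>>Cc1ccc([C@H:2]([CH:4]=[CH2:8])[N:6]=[N+:5]=[N-:3])cc1`.

The step drawn here, read from left to right, is a [3,3]-sigmatropic shift of an allylic azide (Winstein rearrangement).

Read the drawing from the left. C2 carries the aromatic ring with its methyl group, C8 is a methylene end joined to N3, and C4 stands between them. N6, the terminal nitrogen of the azide, has to reach C2: N6-C2 forms and N3-C8 breaks. In the same step C4-C2 drops to a single bond and C8-C4 rises to a double bond. N5 stays bonded to both N3 and N6 on each side of the arrow.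

How long are the two carbon-nitrogen contacts at the saddle point? The optimised structure has 2.15 Å for N6-C2 and 2.27 Å for N3-C8 at the transition state. The breaking bond starts out as N3-C8 measuring 1.48 Å at the reactant end of the path, and the new bond ends as N6-C2 measuring 1.48 Å at the product end of the path.

How far has each bond come? Bond orders are Wiberg bond orders in the IAO basis and charges are IAO charges, at B3LYP-D3(BJ)/def2-SVP. N3-C8 has covered 72% of the way to its product bond order at the transition state, while N6-C2 has covered 35% of the way to its product bond order. As for the sequence, along the path N6-C2 lags behind N3-C8. The carbon chain shows a C8-C4 bond order of 1.58 at the transition state and a C4-C2 bond order of 1.35.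

Which way does charge move as N6 meets C2? The calculation has -0.19 e on N6 at the reactant end of the path, then -0.33 e on N6 at the transition state. The carbon partner has -0.12 e on C2 at the reactant end of the path, then -0.02 e on C2 at the transition state.

Where between reactant and product does the saddle point stand? The saddle point is central, with a synchronicity of 0.65 at the transition state. The path has a single stage.

How high is the climb, and where does the step end? Barriers are counted from the minimum at the reactant end of the path; unless something else is named they are given in free energy (low modes after Grimme, 1 M), in the gas phase, at ωB97M-V/def2-TZVP//B3LYP-D3(BJ)/def2-SVP. The climb comes out as a 26.9 kcal/mol barrier in free energy (low modes after Grimme, 1 M) above the minimum at the reactant end of the path at ωB97M-V/def2-TZVP//B3LYP-D3(BJ)/def2-SVP in the gas phase. The step closes with a 2.2 kcal/mol reaction energy in free energy (low modes after Grimme, 1 M) between the minima at the two ends of the path at ωB97M-V/def2-TZVP//B3LYP-D3(BJ)/def2-SVP in the gas phase.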